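The question is which bonds change in the step `C[C:7](=O)[C@@:1]1(C)[CH:3]=[CH:6][C:2](c2ccc(C#N)cc2)=[CH:8]1>>C[C:7](=O)[C@H:8]1[C:1](C)=[CH:3][CH:6]=[C:2]1c1ccc(C#N)cc1` and how high its barrier stands. An acetyl group and a methyl group both sit on C1, the acetyl group bound through its carbonyl carbon C7. C1 bears no hydrogen, is a stereocentre, and is the one saturated carbon of the five-membered ring of the reactant. Its two ring neighbours are C3 and C8, each bearing one hydrogen. C3 is double-bonded to C6, which also bears one hydrogen. C8 is double-bonded to C2, and C2 carries a phenyl ring with a cyano group in the para position. C2 and C6 are joined by a single bond, so the ring holds two carbon-carbon double bonds, C3-C6 and C8-C2, linked through C2-C6. The step drawn here, read from left to right, is a [1,5]-sigmatropic shift of an acyl group around a cyclopentadiene ring. The group that shifts is the acetyl group, drawn with its carbonyl and its methyl group intact on both sides. C7-C1 breaks and C7-C8 forms, and these two bonds link C7 to neighbouring atoms of the ring. In the same step, C1-C3 rises to a double bond and C2-C6 rises to a double bond, while C8-C2 drops to a single bond and C6-C3 drops to a single bond. The five-membered ring is present on both sides of the arrow. In the product `C[C:7](=O)[C@H:8]1[C:1](C)=[CH:3][CH:6]=[C:2]1c1ccc(C#N)cc1` the two ring double bonds are C1-C3 and C2-C6, linked through C3-C6, and C8 is now the saturated stereocentre, bearing the acetyl group and one hydrogen, with the methyl group alone as the substituent on C1. Counted from the reactant at its lowest located minimum: electronic energies, gas phase, geometries from B3LYP-D3(BJ)/def2-SVP throughout. +0.4 kcal/mol: by so much this step's barrier moves from B3LYP-D3(BJ)/def2-SVP, 17.0 kcal/mol, to B3LYP-D3(BJ)/def2-TZVP, 17.4 kcal/mol. For that change the class's median is +0.3 kcal/mol over 60 steps computed alike; eight of ten lie between -0.4 kcal/mol and +1.1 kcal/mol; this step lies inside that span. Between B3LYP-D3(BJ)/def2-SVP and B3LYP-D3(BJ)/def2-TZVP the class's median move is small, +0.3 kcal/mol: on a next step of this class computed alike it is the allowance that counts: 0.8 kcal/mol around the barrier at B3LYP-D3(BJ)/def2-SVP with the median added, as in eight of ten or more of these steps. For this step too the sum came within the allowance: 17.3 kcal/mol, 0.1 kcal/mol from its barrier at B3LYP-D3(BJ)/def2-TZVP.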